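`Brc1ccc([C:7]#[CH:1])cc1.C[S:4][OH:2]`

What does "the barrier" mean for this step, and which numbers can it carry?

On the alkyne, C7 bears a benzene ring with a bromine atom opposite the point of attachment, and C1 is the terminal carbon, bearing a hydrogen. In the sulfenic acid, S4 bears a methyl group and O2, and O2 bears H2. The reaction as drawn is `Brc1ccc([C:7]#[CH:1])cc1.C[S:4][OH:2]>>C[S@@:4](/[CH:1]=[CH:7]/c1ccc(Br)cc1)=[O:2]`. As drawn, from left to right, this step is a syn addition of a sulfenic acid to an alkyne over five centres, giving the vinyl sulfoxide. The new bonds are C1-S4 and C7-H2, and O2-H2 breaks. H2 thus passes from oxygen to C7, the carbon that bears the ring, and sulfur attaches to C1. The carbon-carbon triple bond of the alkyne becomes a double bond in the product, and S4 ends up with a double bond to oxygen.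

How high is the saddle point of this step? From which starting point is it counted? How far does the number move on the same structures when the level of theory changes, and when a continuum solvent is added?

The level is ωB97M-V/def2-TZVP//B3LYP-D3(BJ)/def2-SVP in the gas phase, the energies are given in electronic energy and a barrier is counted from the separated molecules, unless something else is named. The calculation gives a 14.7 kcal/mol barrier above the separated molecules, in electronic energy at ωB97M-V/def2-TZVP//B3LYP-D3(BJ)/def2-SVP in the gas phase for this step.

The two partners also form a complex, and that minimum at the reactant end of the path is a second starting point. From there, the same saddle point carries a 20.8 kcal/mol barrier above the complex of the two partners, in electronic energy at ωB97M-V/def2-TZVP//B3LYP-D3(BJ)/def2-SVP in the gas phase. How far apart do the two zeros lie at the level of the geometry? Counted from the complex of the two partners the barrier in electronic energy at B3LYP-D3(BJ)/def2-SVP in the gas phase is 9.7 kcal/mol higher than counted from the separated molecules. One caution: in a basis of this size each partner borrows the other's basis functions once the two are close, which lowers the complex and the transition state by a few kcal/mol against the separated molecules (basis-set superposition).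

The next variable is the level of theory, with the geometries held fixed. Level after level on the same structures (the saddle point and the minima on both sides, from B3LYP-D3(BJ)/def2-SVP), the barrier in electronic energy above the separated molecules in the gas phase reads 9.2 kcal/mol at B3LYP-D3(BJ)/def2-SVP, 6.4 kcal/mol at PBE0-D3(BJ)/def2-SVP, 7.2 kcal/mol at PBE0-D3(BJ)/def2-TZVP, 14.6 kcal/mol at ωB97X-D/def2-TZVP and 14.7 kcal/mol at ωB97M-V/def2-TZVP. Each shift below is taken against the level of the geometry. In the first comparison, in electronic energy in the gas phase, the change from B3LYP-D3(BJ)/def2-SVP to PBE0-D3(BJ)/def2-SVP//B3LYP-D3(BJ)/def2-SVP lowers the barrier, counted from the separated molecules, by 2.8 kcal/mol. In the second, in electronic energy in the gas phase, the change from B3LYP-D3(BJ)/def2-SVP to PBE0-D3(BJ)/def2-TZVP//B3LYP-D3(BJ)/def2-SVP lowers the barrier, counted from the separated molecules, by 2.0 kcal/mol. In the third, in electronic energy in the gas phase, the change from B3LYP-D3(BJ)/def2-SVP to ωB97X-D/def2-TZVP//B3LYP-D3(BJ)/def2-SVP raises the barrier, counted from the separated molecules, by 5.4 kcal/mol.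

Solvent comes last, through four continuum treatments. The barrier, counted from the separated molecules, rises by 2.5 kcal/mol on the way from the gas phase into a conductor-like polarizable continuum model of acetonitrile, at B3LYP-D3(BJ)/def2-SVP, in electronic energy; the barrier, counted from the separated molecules, rises by 2.2 kcal/mol on the way from the gas phase into the SMD (solvation model based on density) continuum model of acetonitrile, at B3LYP-D3(BJ)/def2-SVP, in electronic energy. For the other solvent, the barrier, counted from the separated molecules, rises by 1.5 kcal/mol on the way from the gas phase into a conductor-like polarizable continuum model of toluene, at B3LYP-D3(BJ)/def2-SVP, in electronic energy; the barrier, counted from the separated molecules, rises by 1.2 kcal/mol on the way from the gas phase into the SMD (solvation model based on density) continuum model of toluene, at B3LYP-D3(BJ)/def2-SVP, in electronic energy.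

Where does the step lead? The step shows a reaction energy that comes to -16.7 kcal/mol between the minima at the two ends of the path, in electronic energy at B3LYP-D3(BJ)/def2-SVP in the gas phase. It also shows a reaction energy that comes to -25.0 kcal/mol between the minima at the two ends of the path, in electronic energy at ωB97M-V/def2-TZVP//B3LYP-D3(BJ)/def2-SVP in the gas phase.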